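`c1ccc([N+:6](=[CH2:9])[O-:3])cc1.C[C:2]#[C:4]CO`

Begin with the ring in which the bonds change, class: the reacting atoms form a ring of five atoms, and you can walk round it as C9, N6, O3, C4 and C2. Here is the reaction as drawn: `c1ccc([N+:6](=[CH2:9])[O-:3])cc1.C[C:2]#[C:4]CO>>C[C:2]1=[C:4](CO)[O:3][N:6](c2ccccc2)[CH2:9]1`. As drawn, from left to right, this step is a 1,3-dipolar cycloaddition of a nitrone to an alkyne.

Look at the left side. In `c1ccc([N+:6](=[CH2:9])[O-:3])cc1`, C9 is a methylene end with a double bond to N6. N6 carries the phenyl ring and a formal plus charge, and O3 is bonded to N6 with a formal minus charge. In `C[C:2]#[C:4]CO`, C2 and C4 share a triple bond; C2 bears the methyl group and C4 bears the hydroxymethyl group.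

Now look at the right side. In `C[C:2]1=[C:4](CO)[O:3][N:6](c2ccccc2)[CH2:9]1`, C9 is bonded to C2 and O3 is bonded to C4, and you can trace the closed ring through N6, which still holds the phenyl ring. C2 keeps the methyl group, C4 keeps the hydroxymethyl group, and the two now share a double bond. The drawn product carries no formal charges.

Read off what must change. Two bonds form, C9-C2 and O3-C4. C9-N6 drops to a single bond, and C2-C4 drops to a double bond.

You now follow C9-C2 and O3-C4 along the path, and two conventions come with that. Unless something else is named, barriers are counted from the complex of the two partners and given in electronic energy, in the gas phase, at B3LYP-D3(BJ)/def2-SVP. The bond orders are of Wiberg's kind, in the IAO basis.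

Put your eye on C9 and C2, then on O3 and C4: the point at 25% of the stretch of the path in which the bonds change has an electronic energy at B3LYP-D3(BJ)/def2-SVP in the gas phase of 15.1 kcal/mol above the complex of the two partners, with 2.23 Å for C9-C2 (bond order 0.25), 2.43 Å for O3-C4 (0.15).

Where does the transition state lie? 35% of the stretch of the path in which the bonds change lies before the transition state. How far have the forming bonds C9-C2 and O3-C4 come there? The two forming bonds have made 32% of their change in bond order at the transition state, on average: by that measure (under 40% early, over 60% late) it is early; where it lies on the way, in per cent of the stretch, is another measure. And how high is the barrier to that saddle point? In the calculation the step costs a 16.5 kcal/mol barrier in electronic energy above the complex of the two partners at B3LYP-D3(BJ)/def2-SVP in the gas phase. Beside it stands a 19.9 kcal/mol barrier in electronic energy above the complex of the two partners at ωB97M-V/def2-TZVP//B3LYP-D3(BJ)/def2-SVP in the gas phase.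

Which of the two new bonds has come further at the transition state? At the transition state, C9-C2 is further along than O3-C4. Do C9-C2 and O3-C4 change together or one after the other? Along the path O3-C4 lags behind C9-C2. In figures, C9-C2 is half changed at 40% of the stretch of the path in which the bonds change, and O3-C4 is half changed at 61% of that stretch. The path has a single stage.

Now read C9-C2 and O3-C4 once again: the point at 75% of the stretch of the path in which the bonds change has an electronic energy at B3LYP-D3(BJ)/def2-SVP in the gas phase of 6.6 kcal/mol below the complex of the two partners, with 1.57 Å for C9-C2 (bond order 0.91), 1.84 Å for O3-C4 (0.68).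

The path goes on beyond the point at 75% of that stretch: the energy there is still 33.0 kcal/mol above the minimum at the product end of the path. For this step, the calculation finds a -39.6 kcal/mol reaction energy in electronic energy between the minima at the two ends of the path at B3LYP-D3(BJ)/def2-SVP in the gas phase.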